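Two groups flank the reacting atoms in `C[C:7]#[N+:9][N-:6][C:4](c1ccccc1Cl)=[O:5]>>C[c:7]1[n:9][n:6][c:4](-c2ccccc2Cl)[o:5]1`: a methyl group on C7 and, on C4, a phenyl ring with a chlorine on the ring carbon next to the point of attachment. The step drawn here, read from left to right, is a ring closure of an N-acyl nitrile imine to a 1,3,4-oxadiazole. The reactant is a single molecule with an open chain: C7 is triply bonded to N9, N9 is bonded to N6, N6 is bonded to C4, and C4 carries O5 as a carbonyl oxygen. Formal charges stand on two neighbouring atoms, positive on N9 and negative on N6, and the molecule as a whole is neutral. The two ends of the chain are C7 and O5, and the step joins them: C7-O5 forms. That is the one new bond of the step, and no bond is drawn as broken. The other changes are changes of bond order inside the chain. C4-O5, the carbonyl double bond, drops to a single bond. N6-C4, drawn as a single bond in the reactant, gains double-bond character. C7-N9, drawn as a triple bond in the reactant, becomes a bond of the new ring. The methyl group and the chlorine-bearing phenyl ring stay attached as they were, and the carbon-chlorine bond takes no part. The product `C[c:7]1[n:9][n:6][c:4](-c2ccccc2Cl)[o:5]1` holds a new five-membered ring of one oxygen, two nitrogens and two carbons, in which O5 now bears both C4 and C7, and it carries no formal charges. The geometries come from B3LYP-D3(BJ)/def2-SVP; the barriers, electronic energies in the gas phase, count from the reactant at its lowest located minimum. The barrier of this step: 7.6 kcal/mol at M06-2X/def2-TZVP; 4.5 kcal/mol at ωB97M-V/def2-TZVP; the move, -3.1 kcal/mol. Among the 49 steps of its class computed alike the median move is -3.3 kcal/mol; between -3.6 kcal/mol and -3.2 kcal/mol lie eight of ten: this step lies over the upper end of that span. What to allow for on a next step of this class computed alike: 0.3 kcal/mol around the barrier at M06-2X/def2-TZVP with the class's median added, as in eight of ten or more of these steps. For this step the sum is 4.3 kcal/mol and the barrier at ωB97M-V/def2-TZVP 4.5 kcal/mol: 0.2 kcal/mol apart, within the allowance; that allowance is the span's longer side: a step can lie beyond the nearer end of the span and within the allowance; with nothing added the two barriers lie 3.1 kcal/mol apart; this step is itself among the 49 steps counted.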